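Let's start with what you can read straight off the drawing. On the left you have two molecules, `CC[N:8]=[N+:4]=[N-:6]` and `C[C:9]#[C:2]c1ccoc1`. Take the azide. Its three nitrogens form a chain, N8 to N4 to N6. N8 carries the ethyl group, N4 stands in the middle, and N6 stands at the end of the chain with no other group on it. Now take the alkyne. C9 and C2 are joined by the triple bond. C9 bears a methyl group, and C2 bears a furan ring, attached through a ring carbon that is not bonded to the ring oxygen.

You now have the whole step in front of you: `CC[N:8]=[N+:4]=[N-:6].C[C:9]#[C:2]c1ccoc1>>CC[n:8]1[n:4][n:6][c:2](-c2ccoc2)[c:9]1C`. The step drawn here, read from left to right, is a 1,3-dipolar cycloaddition of an azide to an alkyne.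

Read the labels across the arrow and you see that two bonds form, N8-C9 and N6-C2. So N8, with its ethyl group, ends up bonded to C9, with its methyl group, and N6 ends up bonded to C2, the carbon with the furan ring. In the product, N8, N4, N6, C2 and C9 make up one ring of five atoms. C9 sits between N8 and C2 in that ring, and N4 and N6 carry no group at all.

Now you follow these atoms along the path. Here the level is B3LYP-D3(BJ)/def2-SVP in the gas phase, energies are told in electronic energy and a barrier is measured from the complex of the two partners, save where something else is named. By bond order is meant the Wiberg bond order in the IAO basis, by charge the IAO charge.

Begin with the pairs N8, C9 and N6, C2: at 4% of the stretch of the path in which the bonds change, the electronic energy at B3LYP-D3(BJ)/def2-SVP in the gas phase is 17.2 kcal/mol above the complex of the two partners, with N8-C9 at 2.46 Å (bond order 0.08), N6-C2 at 2.52 Å (0.07).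

Where does the transition state lie? The transition state comes at 29% of the stretch of the path in which the bonds change. How high is it? The calculation gives a 22.6 kcal/mol barrier at B3LYP-D3(BJ)/def2-SVP in the gas phase, in electronic energy, above the complex of the two partners. Beside that number, put a 26.2 kcal/mol barrier at ωB97M-V/def2-TZVP//B3LYP-D3(BJ)/def2-SVP in the gas phase, in electronic energy, above the complex of the two partners.

Which of N8-C9 and N6-C2 has come further at that point? N6-C2 and N8-C9 are about equally far along at the transition state. And is this an early or a late transition state? Early or late is judged here by the bond orders: on average the two forming bonds have come 21% of their way at the transition state (early under 40%, late over 60%), which makes it early; the place on the way, in per cent of the stretch, is a second measure.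

Over the whole stretch, do N8-C9 and N6-C2 change together or one after the other? Along the path N6-C2 and N8-C9 change together. The path has a single stage. Where is each of them half changed? N8-C9 is half changed at 56% of the stretch of the path in which the bonds change, and N6-C2 is half changed at 54% of that stretch.

Now look again at N8-C9 and N6-C2: at 51% of the stretch of the path in which the bonds change, the electronic energy at B3LYP-D3(BJ)/def2-SVP in the gas phase is 15.0 kcal/mol above the complex of the two partners, with N8-C9 at 1.98 Å (bond order 0.55), N6-C2 at 1.95 Å (0.61).

At 51% of that stretch the path is not yet at its end: the energy there lies 81.5 kcal/mol above the minimum at the product end of the path. For the whole step you have a reaction energy of -66.5 kcal/mol at B3LYP-D3(BJ)/def2-SVP in the gas phase, in electronic energy, between the minima at the two ends of the path.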